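As drawn, `[CH3:5][O:6][C:4](C)(C)[CH3:8]` carries four substituents on its quaternary carbon C4: two spectator methyl groups, the methyl carbon C8, and the ether oxygen O6. On the other side of O6 sits the methyl carbon C5, one of whose hydrogens is H5. The labelled reaction is `C[C:4](C)([O:6][CH3:5])[CH3:8]>>C[C:4](C)=[O+:6][CH2-:5].[CH4:8]`. The products are methane, `[CH4:8]`, and the fragment `[CH2-:5][O+:6]=[C:4](C)C`, which is drawn with a formal positive charge on O6 and a formal negative charge on C5. To get there, C4-C8 breaks, C5-H5 breaks, and C8-H5 forms. O6-C4 is drawn single in the ether and rises to a double bond in the charged fragment.

What would one expect from these structures alone? The forecaster reasoned that stretching the carbon-carbon bond should be the costly part of the step. It reasoned that the oxygen lone pair would feed into the emptying orbital on C4 as the methyl group departs. The forecaster thought that a negative carbon next to a positive oxygen should be a poor species, so that it would form only once the oxonium character is largely present. The forecaster concluded that C4-C8 would change before C5-H5. The forecaster pictured a path that would run in two stages through a single transition state, that is, a loosening of the carbon-carbon bond and then a sharp hydrogen transfer. It expected the transition state to be late. The forecaster argued that the barrier should approach the cost of outright carbon-carbon cleavage, and it expected only slight relief from the oxygen and from methane formation.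

Two conventions are needed to follow the path. On energies: unless something else is named, an energy here is an electronic energy at B3LYP-D3(BJ)/def2-SVP in the gas phase, and a barrier is counted from the minimum at the reactant end of the path. On bonding: by bond order is meant the Wiberg bond order in the IAO basis.

The path is entered at its reactant end, where the thing to look at is the position of the departing methyl carbon relative to C4 and to H5. In the calculation, 2% into the stretch of the path in which the bonds change, the electronic energy at B3LYP-D3(BJ)/def2-SVP in the gas phase stands at 35.5 kcal/mol above the minimum at the reactant end of the path; C8-H5 is 2.15 Å long (bond order 0.02), C5-H5 is 1.09 Å long (0.94), C4-C8 is 2.00 Å long (0.86).

The next question is where the top of the path lies. The computed profile has an 84.0 kcal/mol barrier in electronic energy above the minimum at the reactant end of the path at B3LYP-D3(BJ)/def2-SVP in the gas phase. A single-point energy on the same geometry yields a 92.3 kcal/mol barrier in electronic energy above the minimum at the reactant end of the path at ωB97M-V/def2-TZVP//B3LYP-D3(BJ)/def2-SVP in the gas phase. As to the height, the blind forecast of 92.0 kcal/mol for the barrier in electronic energy above the minimum at the reactant end of the path at B3LYP-D3(BJ)/def2-SVP in the gas phase came out 8.0 kcal/mol too high.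

The location of that summit is a separate matter: the transition state comes at 58% of the stretch of the path in which the bonds change. The blind forecast that the transition state would be late does not hold: judged by how far the bond changes have come, the transition state is central.

How are the three bond changes distributed along the path? The forecast that the path would run in two stages does not hold: along the path the bonds change in one stage. Concerning the sequence of the two breaking bonds, the forecast that C4-C8 would change before C5-H5 along the path has the numbers near the reactant end leaning in its favour: they put C4-C8 ahead, though not by enough on every measure for a firm call.

What remains is the product end, where the points of interest are the methane hydrogen, its distance from C5, and the separation of C8 from C4. There, 99% into the stretch of the path in which the bonds change, the electronic energy at B3LYP-D3(BJ)/def2-SVP in the gas phase stands at 68.0 kcal/mol above the minimum at the reactant end of the path; C8-H5 is 1.10 Å long (bond order 0.91), C5-H5 is 2.00 Å long (0.07), C4-C8 is 2.72 Å long (0.04).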